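`c1coc([C@H:7]2[C@H:2]3[CH:11]=[CH:9][C@H:3]([CH:5]=[CH:4]3)[CH2:6]2)n1`

An oxazole ring sits on C7, joined through the ring carbon between its oxygen and its nitrogen, and C7 carries one hydrogen as well; next to it, C6 is a plain methylene. The reaction as drawn is `c1coc([C@H:7]2[C@H:2]3[CH:11]=[CH:9][C@H:3]([CH:5]=[CH:4]3)[CH2:6]2)n1>>[cH:9]1[cH:11][cH:2][cH:4][cH:5][cH:3]1.c1coc([CH:7]=[CH2:6])n1`. The step drawn here, read from left to right, is a retro-Diels-Alder loss of an alkene from a bicyclooctadiene to an arene. The reactant `c1coc([C@@H:7]2[CH2:6][C@H:3]3[CH:5]=[CH:4][C@@H:2]2[CH:11]=[CH:9]3)n1` is one molecule with two bridgehead carbons, C2 and C3, each carrying one hydrogen. Three two-carbon bridges run between them: C11 and C9, joined by a double bond; C4 and C5, also joined by a double bond; and C7 and C6, joined by a single bond. The product side holds two molecules, benzene `[cH:9]1[cH:11][cH:2][cH:4][cH:5][cH:3]1` and the vinyl oxazole `[CH2:6]=[CH:7]c1ncco1`. Two bonds break: C2-C7 and C3-C6. They are the two links that tie the substituted bridge to the bridgeheads. C6-C7 rises to a double bond, with C7 as the end bearing the oxazole and C6 as the methylene end. The six carbons C2, C4, C5, C3, C9 and C11 make up the benzene ring, and no new bond joins two atoms that were apart in the reactant. The stereocentres drawn at C7, C2 and C3 are gone on the product side. A reaction energy here is the product side's energy less the reactant side's, taken between the separate, relaxed molecules of the two sides; throughout this class one molecule becomes two; a single level serves throughout, B3LYP-D3(BJ)/def2-SVP in the gas phase, for geometries and harmonic frequencies too. This step has an electronic reaction energy of -8.1 kcal/mol; with zero-point energy it stands at -11.5 kcal/mol: a correction of -3.4 kcal/mol. Zero-point energy is what vibrations hold even at absolute zero; two molecules made from one have fewer vibrations together than the one had. Over all 8,144 computed steps in which one molecule becomes two, whatever their class, none larger than 24 non-hydrogen atoms, the correction has a median of -3.8 kcal/mol, and four in five lie between -5.0 kcal/mol and -2.4 kcal/mol; for any such step of a class not counted here: take 3.8 kcal/mol off its electronic reaction energy; margin 1.4 kcal/mol. In this one class 149 steps are counted: median correction -4.4 kcal/mol, four fifths of them between -4.9 kcal/mol and -3.6 kcal/mol; this step lies over that range. For a further step of the class: take 4.4 kcal/mol off its electronic reaction energy to obtain the one with zero-point energy; margin 0.8 kcal/mol, that range's farthest reach from its median; such a margin covers the correction alone and says nothing of how accurate either reaction energy is. For this step the coarser estimate is -11.9 kcal/mol, the computed value -11.5 kcal/mol: 0.4 kcal/mol away, inside the coarser rule's margin of 1.4 kcal/mol. By the class's median, -8.1 kcal/mol less 4.4 kcal/mol, the estimate for this step is -12.5 kcal/mol: a gap of 1.0 kcal/mol to the computed -11.5 kcal/mol, outside the class's margin of 0.8 kcal/mol; on this step the rule by the count of molecules is the closer of the two.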